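On seeing the two structures, the forecaster thought of a dipole adding across a carbon-carbon double bond in one transition state. What the drawings show is this much: `C1CC1[C:1]#[N+:9][O-:5].O=C/[CH:6]=[CH:2]/Cl>>O=C[C@H:6]1[O:5][N:9]=[C:1](C2CC2)[C@@H:2]1Cl`. The first reactant carries a cyclopropyl ring on C1, and C1 is joined through N9 to O5, with a formal positive charge on N9 and a formal negative charge on O5. The second reactant has a formyl group on C6 and a chlorine atom on C2. C1-C2 forms and O5-C6 forms, so a ring of five atoms closes, and the product is `O=C[C@H]1ON=C(C2CC2)[C@@H]1Cl`.

The forecaster reasoned that an alkene bearing both a formyl group and a chlorine atom should be poor in electrons. It would then react mainly through its empty orbital with the filled orbital of the dipole. The forecaster mistakenly pictured the weight of that filled orbital on the dipole carbon (in a nitrile oxide the larger weight lies on the oxygen), and it thought that the weight of the empty orbital lay on the chlorine-bearing carbon. From this pairing it expected the carbon-carbon contact to be the tighter of the two at the transition state, and the carbon-oxygen contact was expected to be the more stretched. On the barrier, the forecaster argued that the electronic climb should be small for this pairing, but that bringing two molecules together would cost entropy. The forecaster judged that the supposed orbital match should keep the free-energy barrier down, while the chlorine atom was expected to push it up a little. Both new bonds would still be stretched beyond their final lengths at the transition state, and the forecaster concluded that the transition state would be early.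

Now to the calculation, beginning with names: partner A is `[O-:5][N+:9]#[C:1]C1CC1`, which bears C1, O5 and N9, and partner B is `O=C/[CH:6]=[CH:2]/Cl`, which bears C2 and C6. The reacting atoms form a ring of five atoms at the saddle point, with the formyl group s-cis to the reacting carbon-carbon double bond. The geometry comes before any energy. The optimised saddle point has C1-C2 at 2.07 Å at the transition state. The forecast of 2.18 Å for C1-C2 came out 0.11 Å too long, which counts as a hit. For scale, the finished ring has C1-C2 at 1.51 Å at the product end of the path. The other new contact appears as O5-C6 at 2.35 Å at the transition state. On this second distance, the forecast of 2.40 Å for O5-C6 came out 0.05 Å too long, which counts as a hit. At the end of the path the same contact stands as O5-C6 at 1.44 Å at the product end of the path.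

The orbital energies of the separate partners can be set side by side: the gap from the HOMO of partner A to the LUMO of partner B at B3LYP-D3(BJ)/def2-SVP, 4.3 eV, is smaller than the gap from the HOMO of partner B to the LUMO of partner A at B3LYP-D3(BJ)/def2-SVP, 7.7 eV. The flow of charge at the saddle point is also available, and here a convention is needed: the charges are IAO charges and the bond orders are of Wiberg's kind, in the IAO basis, at B3LYP-D3(BJ)/def2-SVP. By that count, partner A has given up 0.08 e of charge at the transition state.

The energies need a convention as well: unless something else is named, an energy here is a free energy (low modes after Grimme, 1 M) at ωB97M-V/def2-TZVP on geometries from B3LYP-D3(BJ)/def2-SVP in the gas phase, and a barrier is counted from the separated molecules. A split of the electronic energy at the saddle point is a useful way in. In the calculation, the electronic distortion energy of partner A at B3LYP-D3(BJ)/def2-SVP in the gas phase, 18.9 kcal/mol, is larger than that of partner B, 6.9 kcal/mol. Against these costs stands an electronic interaction energy of -20.6 kcal/mol between the two distorted partners at the transition state at B3LYP-D3(BJ)/def2-SVP in the gas phase. What remains is a barrier in electronic energy above the separated molecules at B3LYP-D3(BJ)/def2-SVP in the gas phase that comes to 5.3 kcal/mol. The reaction as a whole has a -30.3 kcal/mol reaction energy in free energy (low modes after Grimme, 1 M) between the separate, relaxed molecules of the two sides at ωB97M-V/def2-TZVP//B3LYP-D3(BJ)/def2-SVP in the gas phase. A continuum medium was tried too: going from the gas phase to the SMD (solvation model based on density) continuum model of toluene at B3LYP-D3(BJ)/def2-SVP, in electronic energy, raises the barrier, counted from the separated molecules, by 2.4 kcal/mol, and going from the gas phase to the SMD (solvation model based on density) continuum model of acetonitrile at B3LYP-D3(BJ)/def2-SVP, in electronic energy, raises the barrier, counted from the separated molecules, by 3.3 kcal/mol. The choice of functional matters for the height of the free-energy barrier; two other functionals give a barrier in free energy (low modes after Grimme, 1 M) above the separated molecules at M06-2X/def2-TZVP//B3LYP-D3(BJ)/def2-SVP in the gas phase that comes to 26.7 kcal/mol and a barrier in free energy (low modes after Grimme, 1 M) above the separated molecules at ωB97X-D/def2-TZVP//B3LYP-D3(BJ)/def2-SVP in the gas phase that comes to 26.3 kcal/mol. The reference treatment of this discussion gives a barrier in free energy (low modes after Grimme, 1 M) above the separated molecules at ωB97M-V/def2-TZVP//B3LYP-D3(BJ)/def2-SVP in the gas phase that comes to 23.3 kcal/mol. The blind forecast of 21.0 kcal/mol for the barrier in free energy (low modes after Grimme, 1 M) above the separated molecules at ωB97M-V/def2-TZVP//B3LYP-D3(BJ)/def2-SVP in the gas phase came out 2.3 kcal/mol too low.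

There remains the question of how far along the path the saddle point lies, which the bond orders address. The bond order of C1-C2 at the transition state, 0.37, is larger than that of O5-C6, 0.20. Expressed as progress, C1-C2 stands at 36% of its change in bond order at the transition state, and O5-C6 stands at 21% of its change in bond order. The two forming bonds have made 29% of their change in bond order on average. As to the position of the saddle point, the blind forecast that the transition state would be early holds: this is an early transition state.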